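`O=C(CO)C[CH2:1][OH:6]`

Which bonds have to be made and broken among C1, O6, H6 and H1 in `O=C(CO)C[CH2:1][OH:6]>>[H][H].O=C(CO)C[CH:1]=[O:6]`? The class of this step gathers steps that start from one molecule, drawn from two public data sets and recomputed alike, in each of which, as here, a hydrogen-hydrogen bond forms, a carbon-hydrogen bond breaks, a hydrogen-oxygen bond breaks and a carbon-oxygen single bond becomes a double bond. Of a structure only the changing bonds, and which of them have an atom in common, decide on membership; 9 non-hydrogen atoms is the largest member's size.

What is the reactant? It is a single open chain of four carbons with a hydroxyl group at each end and a ketone carbon inside. Read from the reacting end, the chain runs from C1 to a methylene carbon, then to the ketone carbon, then to a hydroxymethyl carbon that bears the second hydroxyl group.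

What sits at the reacting atoms? C1 bears O6, H1, one unnamed hydrogen and the methylene carbon. O6 bears C1 and H6.

Which bonds change between these atoms? H6-H1 forms, C1-H1 breaks and O6-H6 breaks, while O6-C1 rises to a double bond. H1 comes from carbon and H6 from oxygen, and these two heavy atoms are bonded to each other. At the saddle point C1, O6, H6 and H1 form a ring of four atoms.

What comes out? One molecule gives two: molecular hydrogen and an aldehyde, whose new carbonyl group has C1 bearing one hydrogen and O6 bearing only C1.

Both barriers are electronic energies in the gas phase, counted from the minimum at the reactant end of the path, on geometries from B3LYP-D3(BJ)/def2-SVP. This step's barrier is 89.7 kcal/mol at B3LYP-D3(BJ)/def2-SVP and 92.0 kcal/mol at ωB97M-V/def2-TZVP: it moves by +2.3 kcal/mol. That move has a median of +2.6 kcal/mol in its class (106 steps computed alike) and runs from +1.9 kcal/mol to +5.4 kcal/mol in eight of ten: this step lies inside that span. Here the allowance outweighs the class's median move, +2.6 kcal/mol; for a next step of this class computed alike, add the class's median to its barrier at B3LYP-D3(BJ)/def2-SVP and allow 2.8 kcal/mol either way for the barrier at ωB97M-V/def2-TZVP: in the class itself that held for eight of ten or more of the steps. With nothing added this step's barriers at B3LYP-D3(BJ)/def2-SVP and at ωB97M-V/def2-TZVP lie 2.3 kcal/mol apart; adding the median gives 92.3 kcal/mol and leaves 0.3 kcal/mol: within the allowance. This step is one of the 106 steps counted.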